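Start with the groups at the reacting atoms in this drawing: `COC(OC)[CH2:2][CH2:5][S@:8](C)=[O:3]>>COC(OC)[CH:2]=[CH2:5].C[S:8][OH:3]`. As drawn, from left to right, this step is a sulfoxide syn elimination. The left-hand molecule, `COC([CH2:2][CH2:5][S@:8](C)=[O:3])OC`, has two methylene carbons, C2 and C5, in a chain between an acetal carbon and a sulfur. C2 is bonded to the acetal carbon, which bears two methoxy groups. C5 is bonded to the sulfur S8. S8 carries a methyl group and the oxygen O3, and it is drawn with a defined configuration. H2 is one of the two hydrogens on C2. On the right stand two molecules. One is the alkene `[CH2:5]=[CH:2]C(OC)OC`, with the acetal carbon on C2 and with C5 as a methylene end. The other is `C[S:8][OH:3]`, in which S8 carries a methyl group and O3, and O3 carries the former H2. One bond forms and two break. H2 passes from C2 to O3: the H2-O3 bond forms and the H2-C2 bond breaks. The C5-S8 bond breaks in the same step. C2-C5, drawn single on the left, rises to a double bond on the right, and S8-O3, drawn double on the left, drops to a single bond. The barriers told here are electronic energies, all at B3LYP-D3(BJ)/def2-SVP; the geometries are those optimised in the gas phase, and a solvent model enters by single-point energies on them; barriers are heights above the reactant at its lowest located minimum. From a conductor-like polarizable continuum model of acetonitrile to the SMD (solvation model based on density) continuum model of acetonitrile this step's barrier goes from 25.3 kcal/mol to 24.4 kcal/mol, and the shift is -0.9 kcal/mol. In the class as counted, 96 steps, the median of the shifts is -0.8 kcal/mol, and -1.0 kcal/mol to -0.4 kcal/mol is the span of eight in ten; this step, itself counted, lies within that span. For a further step that belongs to this class, take 0.8 kcal/mol off the value in the conductor-like model of acetonitrile, and the result estimates that step's barrier in the SMD model of acetonitrile; the margin on that is 0.4 kcal/mol, the span's greatest distance from the median; no error of a continuum model is in that margin, only the spread of the shift. For the step at hand, 25.3 kcal/mol less 0.8 kcal/mol gives 24.5 kcal/mol, beside 24.4 kcal/mol computed in the SMD model of acetonitrile, a distance of 0.1 kcal/mol, inside the margin; had nothing been taken off, 0.9 kcal/mol would lie between the two. On the same geometries the more reliable ωB97M-V/def2-TZVP puts this step's gas-phase barrier 12.1 kcal/mol higher than B3LYP-D3(BJ)/def2-SVP does.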